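`C=[C:4]=[O:9].C[C:6](F)=[C:5]=O`

C6 of `C[C:6](F)=[C:5]=O` carries a methyl group and a fluorine atom, and it is doubly bonded to C5, the central carbon of this ketene. Next to it, C5 bears no group of its own beyond a doubly bonded oxygen atom at the end of the chain. That oxygen stays on C5 from reactant to product, and it carries no label. The other molecule, `C=[C:4]=[O:9]`, is the parent ketene. Its central carbon, C4, is doubly bonded on one side to a methylene end with two hydrogens and on the other side to O9. Neither C4 nor O9 carries a substituent.

In the reaction `C=[C:4]=[O:9].C[C:6](F)=[C:5]=O>>C=[C:4]1[O:9][C:5](=O)[C@@:6]1(C)F`, C6-C4 forms and joins the carbon that bears methyl and fluorine to the central carbon of the parent ketene. C5-O9 forms and joins the central carbon of the substituted ketene to the oxygen of the parent one. C6-C5 drops to a single bond, and C4-O9 drops to a single bond.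

The product, `C=[C:4]1[O:9][C:5](=O)[C@@:6]1(C)F`, contains a four-membered ring, which runs from C4 to O9, from O9 to C5, from C5 to C6 and from C6 back to C4. Each group can be traced into this ring. The methylene end stays on C4, now as a double bond outside the ring. The unlabelled oxygen stays on C5 as a carbonyl group, and with the ring oxygen O9 beside it, C5 belongs to a cyclic ester. The methyl group and the fluorine atom both stay on C6, which is now a ring carbon with four different neighbours: C4, C5, methyl and fluorine. The drawing gives this centre one defined configuration.

This reaction's class has a card, which rests on 44 reactions of our own computing; each is, as drawn, a [2+2] cycloaddition of two ketenes to a 4-alkylidene beta-lactone (the diketene type), and has a path that joins its two ends; all of them pair ketene or a monosubstituted ketene with a disubstituted ketene, come from parent structures in which the group on the end carbon of one ketene and the second group, beside methyl, on the end carbon of the other are varied, and have 8 to 10 non-hydrogen atoms in all. The level is ωB97M-V/def2-TZVP//B3LYP-D3(BJ)/def2-SVP in the gas phase, the energies are electronic, and a barrier counts from the separated molecules. From 9.5 kcal/mol to 20.2 kcal/mol run the middle eight tenths of the card's barriers; the median of all is 15.7 kcal/mol. Tried on its own members, each left out in turn, the median of the others misses the calculated barrier by 3.5 kcal/mol on the mean; 43% of these estimates lie within two kcal/mol. The card's estimate for this reaction, made without it, comes to 15.9 kcal/mol. The calculation gives a barrier of 15.4 kcal/mol. Against the card's middle eight tenths this barrier lies inside the span. The estimate missed by 0.5 kcal/mol, too high; that is smaller than the card's mean error of 3.5 kcal/mol. At the saddle point, C6-C4 measures 1.63 Å to 2.05 Å in eight of ten of the card's reactions, 1.92 Å by the card's estimate and 1.80 Å in the calculation; C5-O9 measures 2.18 Å to 2.51 Å in eight of ten of the card's reactions, 2.42 Å by the card's estimate and 2.59 Å in the calculation. As judged by how far its bonds have changed, the saddle point is early.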